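`CC(=O)c1ccc([C:3](/[CH:7]=[CH:9]\[CH:4]=[CH2:5])=[O:6])cc1`

Start at the ketone carbon C3. It carries O6 as its carbonyl oxygen, a benzene ring with an acetyl group in the para position, and the four-carbon chain C7, C9, C4, C5. The C9-C7 double bond is drawn cis, with C3 and C4 on the same side of it. C4 bears a second double bond out to C5, and C5 is a bare methylene end with two hydrogens and no substituent. The acetyl group stands unchanged on both sides of the drawing. The drawn step is `CC(=O)c1ccc([C:3](/[CH:7]=[CH:9]\[CH:4]=[CH2:5])=[O:6])cc1>>CC(=O)c1ccc([C:3]2=[CH:7][CH:9]=[CH:4][CH2:5][O:6]2)cc1`. The step drawn here, read from left to right, is a 6 pi electrocyclic ring closure.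

Reading the product, C5-O6 forms as the one new bond, and a six-membered ring closes through O6, C3, C7, C9, C4 and C5. Around that ring the double bonds change places: C3-O6 drops to a single bond, C7-C3 rises to a double bond, C9-C7 drops to a single bond, C4-C9 rises to a double bond and C5-C4 drops to a single bond. The aryl group stays on C3, now a ring carbon next to O6.

A chemist planning around this ketone has plain questions. How high is the barrier to this closure? How much does that number differ from one level of theory to another? Where does the closed ring stand against the open ketone? The saddle point and the minima on both sides were optimised at B3LYP-D3(BJ)/def2-SVP, and every other level here is a single point on those geometries.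

Unless the sentence names something else, read every energy as electronic energy at B3LYP-D3(BJ)/def2-SVP in the gas phase and every barrier as measured from the reactant at its lowest located minimum. Starting from the optimised structures, the ring closure faces a barrier of 21.2 kcal/mol at B3LYP-D3(BJ)/def2-SVP in the gas phase, in electronic energy, above the reactant at its lowest located minimum. The first single point gives a barrier of 22.4 kcal/mol at B3LYP/6-31G(d)//B3LYP-D3(BJ)/def2-SVP in the gas phase, in electronic energy, above the reactant at its lowest located minimum. The second brings a barrier of 21.4 kcal/mol at B3LYP-D3(BJ)/def2-TZVP//B3LYP-D3(BJ)/def2-SVP in the gas phase, in electronic energy, above the reactant at its lowest located minimum. From the third comes a barrier of 20.0 kcal/mol at PBE0-D3(BJ)/def2-SVP//B3LYP-D3(BJ)/def2-SVP in the gas phase, in electronic energy, above the reactant at its lowest located minimum.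

Now the balance between the open ketone and the closed ring. The optimised structures carry a reaction energy of -1.6 kcal/mol at B3LYP-D3(BJ)/def2-SVP in the gas phase, in electronic energy, between the reactant and the product, each at its lowest located minimum. The first single point returns a reaction energy of 0.3 kcal/mol at B3LYP/6-31G(d)//B3LYP-D3(BJ)/def2-SVP in the gas phase, in electronic energy, between the reactant and the product, each at its lowest located minimum. The second returns a reaction energy of 0.4 kcal/mol at B3LYP-D3(BJ)/def2-TZVP//B3LYP-D3(BJ)/def2-SVP in the gas phase, in electronic energy, between the reactant and the product, each at its lowest located minimum. The third comes out with a reaction energy of -6.2 kcal/mol at PBE0-D3(BJ)/def2-SVP//B3LYP-D3(BJ)/def2-SVP in the gas phase, in electronic energy, between the reactant and the product, each at its lowest located minimum.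

Back to the barrier, with each single point set against the level where the geometry was found, in the same order. For the first of them, from B3LYP-D3(BJ)/def2-SVP to B3LYP/6-31G(d)//B3LYP-D3(BJ)/def2-SVP the barrier, counted from the reactant at its lowest located minimum, rises by 1.2 kcal/mol; both barriers are in electronic energy in the gas phase. Next, from B3LYP-D3(BJ)/def2-SVP to B3LYP-D3(BJ)/def2-TZVP//B3LYP-D3(BJ)/def2-SVP the barrier, counted from the reactant at its lowest located minimum, moves by 0.2 kcal/mol: the two values count as about the same; both barriers are in electronic energy in the gas phase. And for the third, from B3LYP-D3(BJ)/def2-SVP to PBE0-D3(BJ)/def2-SVP//B3LYP-D3(BJ)/def2-SVP the barrier, counted from the reactant at its lowest located minimum, falls by 1.2 kcal/mol; both barriers are in electronic energy in the gas phase. Outside that comparison, ωB97M-V/def2-TZVP, which benchmarks usually find more accurate, gives this step a reaction energy of -3.3 kcal/mol on the same geometries. In electronic energy the step is therefore downhill, not uphill.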